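What does the step `C=[CH2:6].NO[C:9](N)=[O:4]>>C=[CH:6][C:9](N)(ON)[OH:4]` do at its reacting atoms, and how far is its barrier corrected? In `NO[C:9](N)=[O:4]` the carbonyl carbon C9 carries O4 as its doubly bonded oxygen, an amino group, and an aminooxy group joined through that group's oxygen; `C=[CH2:6]` is ethene, and C6, one of its two carbons, carries H6 and one other hydrogen. This step is classed by the bonds that change in it: a carbon-carbon bond forms, a hydrogen-oxygen bond forms, a carbon-hydrogen bond breaks and a carbon-oxygen double bond becomes a single bond; the other members are steps that start from two molecules, taken from a public data set and computed anew, that share this pattern. For the class it counts which bonds change and which of them share an atom, nothing else in the molecules; no member has more than 10 non-hydrogen atoms. In this step the carbon-carbon bond that forms is C9-C6, which joins the carbonyl carbon to ethene. The hydrogen concerned is H6: C6-H6 breaks and O4-H6 forms. C9-O4 drops to a single bond. At the saddle point C6, C9, O4 and H6 form a ring of four atoms, with C9 and O4 from one molecule and C6 and H6 from the other. The product `C=[CH:6][C:9](N)([OH:4])ON` holds the new C9-C6 bond and a hydroxyl group made of O4 and the former H6. C9 now bears four single bonds, to C6, to O4, to the amino nitrogen and to the aminooxy oxygen, and C6 is a vinyl carbon that bears C9 in place of H6. Measured from the separated molecules, the two barriers share one level, B3LYP-D3(BJ)/def2-SVP in the gas phase, which also gave geometries and harmonic frequencies; in this class two molecules meet at the saddle point. The zero-point energy is the vibrational energy left at absolute zero; the saddle point's share less the starting point's is added to the electronic barrier. A correction of -1.3 kcal/mol leads from this step's barrier of 70.5 kcal/mol in electronic energy to 69.2 kcal/mol with zero-point energy. The class is counted over 86 steps: their median correction is -2.0 kcal/mol, and four in five of them fall between -2.9 kcal/mol and -1.0 kcal/mol; the step told here lies inside that range. With only the electronic barrier of a further step in hand: take off 2.0 kcal/mol, keep 1.0 kcal/mol as margin; at least four of five counted steps lay inside. Here: 70.5 kcal/mol less 2.0 kcal/mol leaves 68.5 kcal/mol, against 69.2 kcal/mol computed: 0.7 kcal/mol apart, inside the margin.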